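`FC(F)(F)c1cccc([N:1]=[N+:4]=[N-:2])c1.COC(=O)[C:5]#[N:3]`

Two bonds have to be made, N1-C5 and N2-N3, and the drawing marks none as broken. The reaction as drawn is `FC(F)(F)c1cccc([N:1]=[N+:4]=[N-:2])c1.COC(=O)[C:5]#[N:3]>>COC(=O)[c:5]1[n:1](-c2cccc(C(F)(F)F)c2)[n:4][n:2][n:3]1`. As drawn, from left to right, this step is a 1,3-dipolar cycloaddition of an organic azide to a nitrile.

The azide is a chain of three nitrogen atoms. N1 stands at one end and carries the aromatic ring; N4 stands in the middle with a formal plus charge; N2 stands at the other end with a formal minus charge. The aromatic ring also bears the trifluoromethyl group, meta to N1. The nitrile has C5 joined to the ester group and triply bonded to N3. In the product N1 is bonded to C5 and N2 is bonded to N3, so both ends of the chain are tied to the two atoms of the nitrile unit. The ester group and the trifluoromethyl group come through the drawing unchanged.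

The ring that results is five-membered, with four nitrogen atoms and one carbon atom, and it carries the ester group and the aromatic ring on neighbouring positions.

Energies and bond orders come in from here on. The level is B3LYP-D3(BJ)/def2-SVP in the gas phase and the energies are given in electronic energy, unless something else is named; a barrier is counted from the complex of the two partners. By bond order is meant the Wiberg bond order in the IAO basis. The path runs in one stage.

Each of the two new bonds joins an end of the chain to an atom of the nitrile, so the four atoms to watch are N1, C5, N2 and N3. What separates N1 from C5 and N2 from N3 at a point near the start of the stretch?

At 4% of the stretch of the path in which the bonds change the electronic energy at B3LYP-D3(BJ)/def2-SVP in the gas phase is 14.2 kcal/mol above the complex of the two partners, with N1-C5 at 2.34 Å (bond order 0.09), N2-N3 at 2.45 Å (0.07).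

Where does the transition state lie along this stretch?

The transition state comes at 42% of the stretch of the path in which the bonds change.

How high is the barrier at that place?

The calculation gives a 25.9 kcal/mol barrier in electronic energy above the complex of the two partners at B3LYP-D3(BJ)/def2-SVP in the gas phase. Beside it stands a 29.1 kcal/mol barrier in electronic energy above the complex of the two partners at ωB97M-V/def2-TZVP//B3LYP-D3(BJ)/def2-SVP in the gas phase.

How far have the bond changes come at this saddle point?

Judged by how far the bond changes have come at the transition state, 31% on average (under 40% early, over 60% late), the transition state is early; the per cent of the stretch says where it lies on the way, which is another measure.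

And what do N1-C5 and N2-N3 look like at the same place?

At 42% of the stretch of the path in which the bonds change the electronic energy at B3LYP-D3(BJ)/def2-SVP in the gas phase is 25.9 kcal/mol above the complex of the two partners, with N1-C5 at 1.91 Å (bond order 0.41), N2-N3 at 2.07 Å (0.38). The point at 42% of that stretch is not the path's end: its energy stands 48.1 kcal/mol above the minimum at the product end of the path. The whole path has a -22.2 kcal/mol reaction energy in electronic energy between the minima at the two ends of the path at B3LYP-D3(BJ)/def2-SVP in the gas phase.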